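`C/[N:2]=[C:6](\C)C[O:1][C:7]#N`

The reactant is an open-chain imine that also carries a cyanate group. N2 bears a methyl group and is doubly bonded to C6; C6 bears a second methyl group and a methylene group, whose carbon is bonded to O1. O1 is singly bonded to C7, the carbon of the cyano group, and C7 is triply bonded to the terminal nitrogen of the chain. The reaction as drawn is `C/[N:2]=[C:6](\C)C[O:1][C:7]#N>>C[N:2]([C:7]#N)[C@:6]1(C)C[O:1]1`. A carbon-nitrogen bond forms, a carbon-oxygen bond forms, a carbon-oxygen bond breaks and a carbon-nitrogen double bond becomes a single bond: this pattern the step shares with the other members of its class, steps that start from one molecule, all from a public data set, all recomputed alike. The sorting looks at the changing bonds and at which of them share an atom, at nothing beyond in the molecule; the members hold up to 9 non-hydrogen atoms. In this step the imine nitrogen N2 takes up the cyano carbon: a new bond N2-C7 forms, and O1-C7 breaks, which moves the cyano group from O1 to N2. The oxygen O1 then bonds to the imine carbon: C6-O1 forms, and C6-N2 drops to a single bond. At the saddle point the reacting atoms N2, C7, O1 and C6 form a ring of four atoms. New in the product is an epoxide, a three-membered ring of C6, O1 and the methylene carbon. C6 now bears the methyl group and N2 and is a stereocentre as drawn, while N2 bears the methyl and cyano groups. The geometries come from B3LYP-D3(BJ)/def2-SVP; the barriers, electronic energies in the gas phase, count from the minimum at the reactant end of the path. This step's barrier is 47.6 kcal/mol at B3LYP/def2-SVP and 46.2 kcal/mol at B3LYP-D3(BJ)/def2-SVP: it moves by -1.4 kcal/mol. In its class, 74 steps computed alike, the same change comes to -0.4 kcal/mol in the median and to between -1.6 kcal/mol and +0.2 kcal/mol in eight of ten: this step lies inside that span. In the median the class hardly moves, by -0.4 kcal/mol: what matters is the allowance; for a next step of this class computed alike, add the class's median to its barrier at B3LYP/def2-SVP and allow 1.2 kcal/mol either way for the barrier at B3LYP-D3(BJ)/def2-SVP: the sum lay that near in eight of ten or more of the steps counted. If nothing is added, this step's barrier at B3LYP/def2-SVP is 1.4 kcal/mol off the one at B3LYP-D3(BJ)/def2-SVP; once the median is added the distance is 1.0 kcal/mol (the sum: 47.2 kcal/mol): within the allowance. This step belongs to the 74 steps counted.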